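What do the drawings alone settle? One partner, the nitrone `[CH2:1]=[N+:8]([O-:7])C(C)(C)C`, has a tert-butyl group on N8, a bare methylene end at C1 and a formally negative oxygen, O7. The other partner is a terminal alkyne, either `[CH:2]#[C:6]C` or `[CH:2]#[C:6]C(F)(F)F`. C2 holds a hydrogen in both, and the sole difference is the group on C6: methyl in one member, trifluoromethyl in the other. The drawn change is also plain. C1-C6 forms, O7-C2 forms, C1-N8 drops to a single bond, C6-C2 drops to a double bond, and a ring of five atoms closes. The varied group therefore sits directly on an atom that gains a bond.

What should such a change do? From the structures one would expect the reactivity to depend mainly on how low the alkyne's empty orbital lies. The methyl group should raise that orbital and leave the alkyne a poor partner. The forecaster reasoned that the trifluoromethyl group would pull on the triple bond and lower the empty orbital. The forecaster expected the group's size at C6 to offset part of that gain. The forecaster concluded that the trifluoromethyl member would have the lower barrier, by a margin left over after that offset.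

Before any number, the convention: energies are given in electronic energy at ωB97M-V/def2-TZVP//B3LYP-D3(BJ)/def2-SVP in the gas phase, unless something else is named, and a barrier is counted from the separated molecules. As to the direction of the effect, the blind forecast that the trifluoromethyl member would have the lower barrier holds: the barrier in electronic energy above the separated molecules at ωB97M-V/def2-TZVP//B3LYP-D3(BJ)/def2-SVP in the gas phase for the methyl member, 16.2 kcal/mol, is higher than that for the trifluoromethyl member, 5.9 kcal/mol. The blind forecast of 3.5 kcal/mol for the gap by which the trifluoromethyl member would lie below the other, both barriers taken in electronic energy above the separated molecules at ωB97M-V/def2-TZVP//B3LYP-D3(BJ)/def2-SVP in the gas phase, came out 6.8 kcal/mol too small. Between the two members, the barrier in electronic energy above the separated molecules at ωB97M-V/def2-TZVP//B3LYP-D3(BJ)/def2-SVP in the gas phase of the trifluoromethyl member lies 10.3 kcal/mol below that of the methyl member. How much hangs on the method used for the geometry? The barrier in electronic energy above the separated molecules at B3LYP-D3(BJ)/def2-SVP in the gas phase for the methyl member, 11.3 kcal/mol, is higher than that for the trifluoromethyl member, 0.7 kcal/mol.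

A barrier alone leaves open what happens at the transition states, so the bonds and atoms have to be examined. Charges are IAO charges and bond orders are Wiberg bond orders in the IAO basis, at B3LYP-D3(BJ)/def2-SVP. Where on the path do these points stand? The transition state is early in both members. Next, a check on the overall progress and on the two ends of the nitrone: the two members are about the same in the mean share of their change in bond order that the two forming bonds have made, the charge on C1 and the charge on O7, all at the transition state.

The varied group stands on C6. The next bond to ask about is C1-C6. How far has it come beside O7-C2? C1-C6 and O7-C2 are about equally far along at the transition state of the trifluoromethyl member. How evenly do the two new bonds develop in each member? The synchronicity at the transition state of the methyl member, 0.91, is smaller than that at the transition state of the trifluoromethyl member, 0.97.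

Where does the step end? The reaction energy in electronic energy between the separate, relaxed molecules of the two sides at ωB97M-V/def2-TZVP//B3LYP-D3(BJ)/def2-SVP in the gas phase for the trifluoromethyl member, -58.2 kcal/mol, is lower than that for the methyl member, -47.1 kcal/mol.

That leaves the two alkyne carbons, and the question of what charge each carries at the transition state. C6 bears the varied group. The charge on C6 at the transition state of the trifluoromethyl member, -0.17 e, is more negative than that at the transition state of the methyl member, -0.08 e. Its neighbour is C2, the carbon that meets O7. The charge on C2 at the transition state of the trifluoromethyl member, -0.10 e, is more positive than that at the transition state of the methyl member, -0.17 e.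

Does the charge on C2 go along with the barrier here?

In this pair the lower barrier in electronic energy above the separated molecules at ωB97M-V/def2-TZVP//B3LYP-D3(BJ)/def2-SVP in the gas phase goes with the less negative charge on C2 at the transition state.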